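`O=c1o[cH:3][cH:2][cH:9][c:8]1F.COB(OC)[C:4]#[CH:6]>>COB(OC)[C:4]1=[CH:6][C@@H:3]2OC(=O)[C@@:8]1(F)[CH:9]=[CH:2]2`

`O=c1o[cH:3][cH:2][cH:9][c:8]1Cl.COB(OC)[C:4]#[CH:6]>>COB(OC)[C:4]1=[CH:6][C@@H:3]2OC(=O)[C@@:8]1(Cl)[CH:9]=[CH:2]2`

The two reactions shown share their class: either one, taken from left to right as drawn, is a Diels-Alder reaction of a 2-pyrone with an alkyne.

The alkyne is common to the fluoro member and the chloro member: its triple bond C4-C6 carries a dimethoxyboryl group on C4 and hydrogen on C6. On the left-hand side of each reaction it stands beside a six-membered pyrone ring, in which the ring oxygen is bonded to C3 and to the carbonyl carbon, and C3, C2, C9 and C8 complete the ring. The right-hand side of each reaction holds one molecule, a bicyclic lactone. Two bonds are new there, in both members: C8-C4 forms and C3-C6 forms, closing a six-membered carbon ring of C3, C2, C9, C8, C4 and C6, which the lactone unit bridges between C3 and C8. No bond between two atoms is gone from the drawing. C4-C6, a triple bond on the left-hand side, is a double bond on the right-hand side. C8-C9 drops to a single bond, C2-C3 drops to a single bond, and C9-C2 rises to a double bond. The one changed group is the halogen on C8: a fluorine atom in the fluoro member, a chlorine atom in the chloro member. On the left-hand side it sits on a pyrone ring carbon next to the carbonyl carbon, and that carbon, C8, is one of the atoms whose bonds change. On the right-hand side it sits on the same atom, now a bridgehead bonded to C4, C9, the carbonyl carbon and the halogen.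

Gas phase and electronic energy are common to the four reaction energies; for both members the reaction energy is taken between the separate, relaxed molecules of the two sides, right-hand side less left-hand side; which member has the lower, that is the more negative, reaction energy is said only for differences above 1.0 kcal/mol; at neither level is a structure relaxed again: reactants and products stand as optimised at B3LYP-D3(BJ)/def2-SVP.

Taken at B3LYP-D3(BJ)/def2-SVP, the reaction energy is -35.7 kcal/mol in the fluoro member's case and -33.2 kcal/mol in the chloro member's; the difference comes to 2.5 kcal/mol, and the lower value belongs to the fluoro member.

For the reaction energy at B3LYP-D3(BJ)/def2-TZVP the calculation returns -27.4 kcal/mol for the fluoro member and -24.9 kcal/mol for the chloro member; the two differ by 2.5 kcal/mol, with the fluoro member the lower.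

Subtracting the fluoro member's reaction energy from the chloro member's gives the energy of a formal exchange: the chloro member's reaction forwards, the fluoro member's backwards.

The fluoro member's reaction energy shifts by +8.3 kcal/mol between B3LYP-D3(BJ)/def2-SVP and B3LYP-D3(BJ)/def2-TZVP; the chloro member's shifts by +8.3 kcal/mol: the difference stays at +2.5 kcal/mol, the same to the tenth.

For 550 counted pairs from 320 reactions of the class, a pair's difference changes by a median of 0.6 kcal/mol, against 7.0 kcal/mol for a reaction energy alone, both as sizes; in eight pairs out of ten the change is 1.0 kcal/mol or less; a lower member can be named at B3LYP-D3(BJ)/def2-SVP in 430 pairs: at B3LYP-D3(BJ)/def2-TZVP the same member is lower in 391, the other in none, and the call is too close in 39; the pairs counted for the class include this pair.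

In the case of one more pair from this class, the difference at B3LYP-D3(BJ)/def2-TZVP can be put equal to the one at B3LYP-D3(BJ)/def2-SVP, a rule that is off by 1.0 kcal/mol or less eight times out of ten; the lower member stays the lower in 391 of 430 pairs that can be ranked; one reaction energy alone shifts by 7.0 kcal/mol in the median, at least double the 0.6 kcal/mol of a difference; the counts compare one setting with the other and give no verdict on either level.

The rule holds exactly here: the difference is the same to the tenth at both settings; and the fluoro member keeps the lower reaction energy from B3LYP-D3(BJ)/def2-SVP to B3LYP-D3(BJ)/def2-TZVP.

How often such an estimate holds was counted on some computed cases of the class; for further cases it may hold less often.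

B3LYP-D3(BJ)/def2-TZVP puts the reaction energies too high: on the same geometries ωB97M-V/def2-TZVP gives -36.8 kcal/mol for the fluoro member and -34.4 kcal/mol for the chloro member.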